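Start with what sits around the reacting atoms, as you see them drawn in `C[C:5]1=[C:7](c2ccoc2)[CH2:8]C[CH2:1]1`. The ring has five members. C5 and C7 share the ring double bond, C5 carries a methyl group, and C7 carries a furan ring. Next to C7 stands C8 with H8, and next to C5 stands C1 with H1. One methylene carbon links C8 and C1.

Now read the step as drawn: `C[C:5]1=[C:7](c2ccoc2)[CH2:8]C[CH2:1]1>>C[C:5]1=[CH:1]C[CH:8]=[C:7]1c1ccoc1.[H][H]`. The step drawn here, read from left to right, is a loss of dihydrogen from a five-membered ring (a 1,4-elimination across the ring). What has to change? H8-H1 forms, H8-C8 breaks and C1-H1 breaks. C8-C7 rises to a double bond, C5-C1 rises to a double bond, and C7-C5 drops to a single bond.

What would a forecaster make of these structures alone? The forecaster thought the step would be costly, since two strong carbon-hydrogen bonds would have to stretch before the new hydrogen-hydrogen bond paid anything back, and mistook that bond for a weak one, though once formed it is stronger than either of those carbon-hydrogen bonds. The forecaster judged the step to be strongly uphill in electronic energy, so the transition state should resemble the product. The forecaster concluded that the transition state would be late. The forecaster argued that loosening H8 from C8 would develop unsaturation at C7-C8 that the furan ring could delocalize. The forecaster expected H8-C8 to be the first bond to change. The forecaster expected a single smooth stage with no intermediate.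

Now to the calculation: the level is B3LYP-D3(BJ)/def2-SVP in the gas phase, the energies are given in electronic energy and a barrier is counted from the minimum at the reactant end of the path, unless something else is named. Bond orders are Wiberg bond orders in the IAO basis.

Where does the transition state lie? The transition state lies at 41% of the stretch of the path in which the bonds change. Keep your eye on H8-H1 there, beside H8-C8 and C1-H1: 41% into the stretch of the path in which the bonds change, the electronic energy at B3LYP-D3(BJ)/def2-SVP in the gas phase stands at 60.8 kcal/mol above the minimum at the reactant end of the path; H8-H1 is 0.99 Å long (bond order 0.48), H8-C8 is 1.56 Å long (0.40), C1-H1 is 1.59 Å long (0.39). The blind forecast that the transition state would be late does not hold: the three forming and breaking bonds have made 55% of their change in bond order at the transition state, on average: by that measure (under 40% early, over 60% late) it is central; where it lies on the way, in per cent of the stretch, is another measure.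

How high is the climb? The calculation gives a barrier of 64.7 kcal/mol in electronic energy above the minimum at the reactant end of the path at ωB97M-V/def2-TZVP//B3LYP-D3(BJ)/def2-SVP in the gas phase. The path itself has a barrier of 60.8 kcal/mol in electronic energy above the minimum at the reactant end of the path at B3LYP-D3(BJ)/def2-SVP in the gas phase. The blind forecast of 60.0 kcal/mol for the barrier in electronic energy above the minimum at the reactant end of the path at B3LYP-D3(BJ)/def2-SVP in the gas phase turned out 0.8 kcal/mol too low, which counts as a hit.

Do C1-H1 and H8-C8 part one after the other? Along the path C1-H1 and H8-C8 change together. And what of H8-C8 against H8-H1? The blind forecast that H8-C8 would change before H8-H1 along the path has the numbers leaning its way: at the transition state they put H8-C8 ahead, though not by enough on every measure for a firm call. For the shape of the path, the forecast that the path would run in one stage holds: the path runs in one stage.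

Stay with H8-H1 and go on to the next point: 74% into the stretch of the path in which the bonds change, the electronic energy at B3LYP-D3(BJ)/def2-SVP in the gas phase stands at 50.9 kcal/mol above the minimum at the reactant end of the path; H8-H1 is 0.78 Å long (bond order 0.85), H8-C8 is 1.92 Å long (0.10), C1-H1 is 1.94 Å long (0.09). The path goes on beyond the point at 74% of that stretch: the energy there is still 19.4 kcal/mol above the minimum at the product end of the path. The step comes with a reaction energy that comes to 31.5 kcal/mol in electronic energy between the minima at the two ends of the path at B3LYP-D3(BJ)/def2-SVP in the gas phase.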